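`N#C[C:6]1=[C:11](C#N)[C@@H:3]2[CH2:8][CH2:2][C@H:5]1[CH:10]=[C:1]2C1CC1`

Two cyano groups sit on the neighbouring carbons C6 and C11, a cyclopropyl group sits on C1, and C10, next to C1, bears one hydrogen. C3 and C5 are the bridgeheads of a bicyclic skeleton, each with one hydrogen, and three two-carbon bridges join them: the doubly bonded pair C11 and C6, the doubly bonded pair C1 and C10, and the saturated pair C8 and C2, two methylene groups. The reaction as drawn is `N#C[C:6]1=[C:11](C#N)[C@@H:3]2[CH2:8][CH2:2][C@H:5]1[CH:10]=[C:1]2C1CC1>>N#C[c:6]1[c:11](C#N)[cH:3][c:1](C2CC2)[cH:10][cH:5]1.[CH2:8]=[CH2:2]`.

The neighbours of the two bridgeheads differ. C3 has C11, with a cyano group, and C1, with the cyclopropyl group, beside it; C5 has C6, with the other cyano group, and C10, with its hydrogen. C3-C8 therefore starts at a bridgehead flanked by two substituted carbons, and C5-C2 at a bridgehead flanked by one. Read around the skeleton, C3, C11, C6, C5, C10 and C1 form a six-membered ring whose two double bonds are separated by C3 and C5.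

Two bonds break in this step, C3-C8 and C5-C2, and no new bond appears in the drawing. C2-C8 rises to a double bond, and the saturated bridge leaves as ethene. C3-C11, C3-C1, C6-C5 and C5-C10 gain double-bond character, and the six-membered ring of the product has no saturated carbon left. In that ring the cyclopropyl group stands para to the cyano group on C6 and meta to the one on C11. Every hydrogen stays on its carbon, every substituent stays on its atom, and all the species as drawn are neutral. One molecule gives two.

No structure was relaxed in a solvent: each number there rests on single points at the gas-phase geometries and is set against the gas phase; energies are electronic, at B3LYP-D3(BJ)/def2-SVP, the barrier counted from the minimum at the reactant end of the path; 0.5 kcal/mol or less counts as about the same. For this loss of ethene, the calculation gives a barrier of 30.9 kcal/mol in the gas phase. Acetonitrile lowers the barrier by 1.4 kcal/mol in the conductor-like model and lowers it by 0.6 kcal/mol in SMD. Toluene lowers the barrier by 0.7 kcal/mol in the conductor-like model and raises it by 0.2 kcal/mol in SMD: the second counts as about the same as in the gas phase. Acetonitrile leaves the barrier 0.7 kcal/mol below where toluene leaves it, both in the conductor-like model. The charges are IAO charges. The labelled atoms are, as drawn, the carbons of the ring that the product keeps, C1, C3, C5, C6, C10 and C11, and the two methylene carbons C2 and C8: at them C3-C8 and C5-C2 break, C2-C8 rises to a double bond, C3-C11, C3-C1, C6-C5 and C5-C10 gain double-bond character, and C11-C6 and C10-C1, drawn double in the reactant, stay in that ring. The labelled atoms bear about as much charge, whatever its sign, at the transition state as at the reactant end of the path. In every 100 steps computed alike whose labelled atoms bear about as much charge, signs aside, at the transition state, acetonitrile in the conductor-like model lowers the barrier in 46, raises it in 18 and leaves it about the same in 36: this step belongs to the 46 with the lower barrier; in SMD acetonitrile lowers this step's barrier.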